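As drawn, `N#Cc1cccc([C:9]#[N+:2][O-:1])c1` carries a linear carbon-nitrogen-oxygen unit: C9 is attached to a benzene ring that bears a cyano group in the meta position, N2 holds a formal positive charge and O1 a formal negative one. Its partner, `COC(=O)[C:8]#[C:5]C(F)(F)F`, is an alkyne with a group at each end: the methyl ester group sits on C8 and the trifluoromethyl group on C5. The product `COC(=O)[c:8]1[o:1][n:2][c:9](-c2cccc(C#N)c2)[c:5]1C(F)(F)F` is a five-membered heterocycle in which every ring carbon carries a substituent.

Comparing the two sides shows which bonds must change. C9-C5 forms and O1-C8 forms, so the oxygen ends up next to the ester-bearing carbon and the aryl-bearing carbon next to the one with the trifluoromethyl group. At the saddle point the reacting atoms form a ring of five atoms. The saddle point and the minima on both sides were optimised at B3LYP-D3(BJ)/def2-SVP; the other two levels considered are single points on those geometries.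

Two questions are open. How high is the barrier of this step, and how does the number differ when the same set of geometries is evaluated at another level? A convention is needed before any energy is quoted: the level is B3LYP-D3(BJ)/def2-SVP in the gas phase and the energies are given in electronic energy, unless something else is named; a barrier is counted from the separated molecules.

The shifts are taken before the barriers. For the single points of one kind, in electronic energy in the gas phase, the change from B3LYP-D3(BJ)/def2-SVP to M06-2X/6-31G(d)//B3LYP-D3(BJ)/def2-SVP raises the barrier, counted from the separated molecules, by 3.5 kcal/mol. For the remaining level, in electronic energy in the gas phase, the change from B3LYP-D3(BJ)/def2-SVP to ωB97X-D/6-311+G(d,p)//B3LYP-D3(BJ)/def2-SVP raises the barrier, counted from the separated molecules, by 5.2 kcal/mol.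

What these calculations show is limited to three levels and this one saddle point, and no statement on which number is right is made. As for the barriers themselves, in the same order of levels, on the geometries optimised at B3LYP-D3(BJ)/def2-SVP, the saddle point's and those of the minima on both sides, the barrier in electronic energy above the separated molecules in the gas phase comes to 5.5 kcal/mol at B3LYP-D3(BJ)/def2-SVP, 9.0 kcal/mol at M06-2X/6-31G(d) and 10.7 kcal/mol at ωB97X-D/6-311+G(d,p).

The energy of the whole step is a separate quantity. The geometry's own level gives a -84.4 kcal/mol reaction energy in electronic energy between the separate, relaxed molecules of the two sides at B3LYP-D3(BJ)/def2-SVP in the gas phase. The single points yield a -92.9 kcal/mol reaction energy in electronic energy between the separate, relaxed molecules of the two sides at M06-2X/6-31G(d)//B3LYP-D3(BJ)/def2-SVP in the gas phase. For the remaining level the calculation returns a -85.2 kcal/mol reaction energy in electronic energy between the separate, relaxed molecules of the two sides at ωB97X-D/6-311+G(d,p)//B3LYP-D3(BJ)/def2-SVP in the gas phase.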